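Student: Going from the structures alone, what does this step do to its atoms?

Tutor: Here is the step as drawn, `C[N-:1][N+:6]#[C:4]C(F)(F)F.CNC(=O)[CH:2]=[CH2:8]>>CNC(=O)[C@@H:2]1[C:4](C(F)(F)F)=[N:6][N:1](C)[CH2:8]1`, and the groups at its reacting atoms can be read straight off it. The step drawn here, read from left to right, is a 1,3-dipolar cycloaddition of a nitrile imine to an alkene. One molecule on the left is an open chain: a methyl group sits on N1, which carries the formal negative charge; then comes N6, which carries the formal positive charge; N6 is joined by a triple bond to C4, and C4 bears a trifluoromethyl group. The other molecule on the left is an alkene: C8 is its methylene end, and C2 bears one hydrogen and an amide group, attached through the carbonyl carbon, with a methyl group on the amide nitrogen. The right side is a single neutral molecule with a five-membered ring of C2, C4, N6, N1 and C8. Two bonds form: the new bond C4-C2 and the new bond N1-C8. C4-N6 drops to a double bond, and C2-C8 drops to a single bond. C2 is a stereocentre in the product, drawn as one configuration, and its four different neighbours are the hydrogen, the amide carbonyl carbon, C4 and C8.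

Both levels are run on one set of geometries, from B3LYP-D3(BJ)/def2-SVP; reaction energies are differences between the separate, relaxed molecules of the two sides; electronic energies in the gas phase are used throughout. This step's reaction energy is -72.0 kcal/mol at B3LYP-D3(BJ)/def2-SVP and -74.4 kcal/mol at ωB97M-V/def2-TZVP: a shift of -2.4 kcal/mol. Within the class, over 323 counted steps, the median shift is -5.1 kcal/mol and eight of ten fall between -6.4 kcal/mol and -2.9 kcal/mol; among those counted, this step lies over that span. Given a further step of the class, take 5.1 kcal/mol off the value at B3LYP-D3(BJ)/def2-SVP, and the result estimates its reaction energy at ωB97M-V/def2-TZVP, give or take 2.2 kcal/mol, that span's farthest reach from its median; what the margin covers is the shift's spread among the counted steps, not the error of either level. Applied to this step, the rule turns -72.0 kcal/mol into -77.1 kcal/mol (less 5.1 kcal/mol), against -74.4 kcal/mol at ωB97M-V/def2-TZVP; 2.7 kcal/mol apart, outside the margin.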